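In `CC(=O)N(C)[C:2]1=[C:4](C)[O:10][C:7](=[O:1])[C:8]1=[O:6]>>CC(=O)N(C)[C:2]([C:4](C)=[O:10])=[C:8]=[O:6].[C-:7]#[O+:1]` the bonds to account for are O10-C7 and C7-C8: both break, and none forms as drawn.

As drawn, from left to right, this step is a loss of carbon monoxide from a furan-2,3-dione to an alpha-oxoketene.

The reactant is a five-membered ring of C2, C4, O10, C7 and C8, with a double bond between C2 and C4. O10 is the ring oxygen, joined to C4 and C7. C7 carries O1 as a carbonyl oxygen, C8 carries O6 the same way, and C7 and C8 are adjacent ring atoms. C2 bears a nitrogen that carries a methyl group and an acetyl group; C4 bears a methyl group. The atoms C7 and O1 leave as carbon monoxide, drawn with a triple bond, a negative formal charge on C7 and a positive one on O1. What remains is an open chain. O10-C4 rises to a double bond, C2-C4 drops to a single bond, and C8-C2 rises to a double bond. C4, with its methyl group and O10, is now a ketone carbonyl on C2, and C8 has double bonds to both C2 and O6.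

The barriers told here are electronic energies, all at B3LYP-D3(BJ)/def2-SVP; no structure was relaxed in a solvent model: each such model acts on the gas-phase geometries as they are; as its zero a barrier has the reactant at its lowest located minimum.

In a conductor-like polarizable continuum model of acetonitrile this step's barrier is 32.7 kcal/mol; in the SMD (solvation model based on density) continuum model of acetonitrile it is 33.9 kcal/mol, a shift of +1.2 kcal/mol with the change of model.

Taking the 368 counted steps of the class together, this change of model moves the barrier by +1.2 kcal/mol in the median; +0.9 kcal/mol to +1.5 kcal/mol covers eight of ten steps; this step is one of the counted; it lies within that span.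

For a further step that belongs to this class, add 1.2 kcal/mol to the value in the conductor-like model of acetonitrile, and the result estimates that step's barrier in the SMD model of acetonitrile, in most cases within 0.3 kcal/mol (so far does the span reach from its median); what the margin covers is the shift's spread among the counted steps, not a model's error.

Put to this step, the rule gives 32.7 kcal/mol plus 1.2 kcal/mol, or 33.9 kcal/mol: to the tenth the barrier computed in the SMD model of acetonitrile; the barrier in the conductor-like model of acetonitrile, left as it is, lies 1.2 kcal/mol from the value computed in the SMD model of acetonitrile.

How often such an estimate holds was counted on some computed cases of the class; for further cases it may hold less often.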